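Student: When this ethyl-substituted triazole opens to the diazo imine, where along the path does the nitrogen-nitrogen bond give way, and how high is the climb?

Tutor: Start with what the drawing shows. The reactant `CC[c:9]1[n:3][n:6][nH:2][cH:8]1` is a ring of five atoms, three nitrogens and two carbons. N2 carries a hydrogen and is bonded to N6 on one side and to C8 on the other. C8 carries a hydrogen of its own. C9 bears the ethyl group and is bonded to N3, and N3 is bonded to N6, which completes the ring. In the product `[H]/[N:2]=[CH:8]/[C-:9](CC)[N+:3]#[N:6]` the ring is gone. N2-N6 breaks, and no new bond is drawn anywhere. N2 ends as an imine nitrogen with a double bond to C8. N3 and N6 end as a terminal pair with a triple bond, N3 drawn with a positive charge, and C9 is drawn with a negative charge.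

Now for what one would expect from these structures alone. The forecaster reasoned that the cyclic delocalization of the ring would have to be destroyed before the open chain could gain its own weaker conjugation. It reasoned that the charge separation in the product would be relieved only in part by the neighbouring imine. The ethyl group was expected neither to help nor to hinder much. From all this the forecaster concluded that the opening should be costly and that the barrier should be high. The forecaster inferred that the transition state should be late, with the nitrogen-nitrogen distance already long. With a single bond to break, the forecaster expected one continuous stage through one saddle.

Two conventions are needed for the walk along the path. For the energies, the level is B3LYP-D3(BJ)/def2-SVP in the gas phase and the energies are given in electronic energy, unless something else is named; a barrier is counted from the minimum at the reactant end of the path. For the bonds, by bond order is meant the Wiberg bond order in the IAO basis, by charge the IAO charge.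

The thing to watch is the distance between N2 and N6 and how much bonding remains between them. The calculation finds that at 25% of the stretch of the path in which the bonds change the electronic energy at B3LYP-D3(BJ)/def2-SVP in the gas phase is 19.7 kcal/mol above the minimum at the reactant end of the path, with N2-N6 at 1.71 Å (bond order 0.88). Next, look for the top of the path: the transition state lies at 66% of the stretch of the path in which the bonds change. On its position, the blind forecast that the transition state would be late holds: judged by how far the bond changes have come, the transition state is late. Beyond the top, look again at the same pair of nitrogens: at 76% of the stretch of the path in which the bonds change the electronic energy at B3LYP-D3(BJ)/def2-SVP in the gas phase is 29.6 kcal/mol above the minimum at the reactant end of the path, with N2-N6 at 2.35 Å (bond order 0.26). As for the shape of the path, the blind forecast that the path would run in one stage holds: the path has a single stage.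

That leaves the height. For the climb the calculation gives a barrier of 30.0 kcal/mol in electronic energy above the minimum at the reactant end of the path at B3LYP-D3(BJ)/def2-SVP in the gas phase. With the second functional on the same geometries it gives a barrier of 35.3 kcal/mol in electronic energy above the minimum at the reactant end of the path at ωB97M-V/def2-TZVP//B3LYP-D3(BJ)/def2-SVP in the gas phase. On the height, the blind forecast of 42.0 kcal/mol for the barrier in electronic energy above the minimum at the reactant end of the path at B3LYP-D3(BJ)/def2-SVP in the gas phase came out 12.0 kcal/mol too high.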